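What happens to the atoms in this tetrazole step, what barrier does it have in two kinds of calculation, and what do I allow for on a next step like it?

Two groups sit on the ring in `C[c:3]1[n:2][n:9][n:7](-c2ccc(-c3ccccn3)cc2)[n:4]1>>C[C:3]#[N+:4][N-:7]c1ccc(-c2ccccn2)cc1.[N:2]#[N:9]`: a methyl group on C3 and an aryl group on N7. The step drawn here, read from left to right, is a loss of dinitrogen from a 2,5-disubstituted tetrazole to a nitrile imine.

Let us go through the drawing slowly. The ring of the reactant, `C[c:3]1[n:2][n:9][n:7](-c2ccc(-c3ccccn3)cc2)[n:4]1`, has five atoms, one carbon and four nitrogens. C3 is the carbon, and its neighbours in the ring are N2 and N4. N7 has N9 and N4 as its neighbours in the ring. N2, N9 and N4 carry no substituent. The ring therefore offers two paths from C3 to N7: one through N2 and N9, the other through N4 alone.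

The aryl group on N7 is a benzene ring with a pyridine ring at the position opposite N7. The pyridine ring is joined through the carbon next to its own nitrogen. None of the atoms in these two outer rings carries a label, and no bond in them changes in this step.

Now the changes. Two bonds break, C3-N2 and N7-N9, and no bond forms between atoms that were unbonded. These two breaks free the pair N2 and N9 from the ring, and the pair leaves as a separate molecule, `[N:2]#[N:9]`, with N9-N2 drawn as a triple bond.

The other product is `C[C:3]#[N+:4][N-:7]c1ccc(-c2ccccn2)cc1`, in which the ring is gone and C3, N4 and N7 remain as an open chain. C3-N4 is drawn as a triple bond, and C3 still bears the methyl group. N4 bears a formal positive charge, and N7 bears the aryl group and a formal negative charge.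

Gas phase, electronic energies, barriers from the reactant at its lowest located minimum; the geometries come from B3LYP-D3(BJ)/def2-SVP. This step's barrier reads 45.2 kcal/mol at M06-2X/def2-TZVP and 46.7 kcal/mol at ωB97M-V/def2-TZVP, a move by +1.5 kcal/mol. Eight of ten of the 171 steps of its class computed alike show a move between +0.7 kcal/mol and +1.8 kcal/mol, with a median of +1.3 kcal/mol: this step lies inside that span. For a next step of this class computed alike: add the class's median to the barrier at M06-2X/def2-TZVP and allow for 0.6 kcal/mol: in eight of ten or more of these steps the sum lay that near the barrier at ωB97M-V/def2-TZVP. On this step itself 45.2 kcal/mol with the median added gives 46.5 kcal/mol, 0.2 kcal/mol from the 46.7 kcal/mol at ωB97M-V/def2-TZVP: within that allowance; taken as it is, the barrier at M06-2X/def2-TZVP misses that at ωB97M-V/def2-TZVP by 1.5 kcal/mol; this step is itself among the 171 steps counted.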